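What does the step `C[Se@@:1](=[O:4])[C@H:9]1CC[CH2:3]1>>C[Se:1][OH:4].C1C[CH:3]=[CH:9]1` make of its one reactant, and which bonds differ between its two sides?

In the reactant `C[Se@@](=O)C1CCC1`, selenium Se1 carries a methyl group and a doubly bonded oxygen, O4, and its third bond runs to C9 of a cyclobutane ring; C3, the ring neighbour of C9, bears two hydrogens, one of them named H3.

As drawn, from left to right, this step is a selenoxide syn elimination.

The right side holds two molecules. One is the selenium product `C[Se:1][OH:4]`, with the former H3 on O4. The other is the cyclobutene `[CH:3]1=[CH:9]CC1`. New on the product side is the bond H3-O4; H3-C3 and C9-Se1 are gone. C3-C9, single on the left, rises to a double bond. The selenium-oxygen bond is drawn double on the left and single on the right. No atom bears a formal charge as drawn on either side.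

In this class one molecule becomes two; both reaction energies are differences between the separate, relaxed molecules of the two sides, product side less reactant side; energies, geometries and harmonic frequencies alike come from B3LYP-D3(BJ)/def2-SVP, gas phase; free energies are for ideal gases at 298.15 K, each species at 1 atm.

The correction of this step is -14.4 kcal/mol: its reaction energy is 8.7 kcal/mol in electronic energy and -5.7 kcal/mol in free energy.

By itself the entropy term is -12.4 kcal/mol: each of the two products has translation and rotation of its own, where the one reactant had a single share; zero-point energy and thermal enthalpy make up the other -2.0 kcal/mol of the correction.

Leaving the class aside and counting all 8,144 computed steps in which one molecule becomes two, none larger than 24 non-hydrogen atoms, the corrections have their median at -15.1 kcal/mol; -17.1 kcal/mol to -13.3 kcal/mol holds four in five; without a class to go by, the estimate is the electronic reaction energy less 15.1 kcal/mol, give or take 2.0 kcal/mol. That margin comes from the steps counted, most of which lose a small molecule, and does not hold for every class: many steps that split a molecule take off about 18 kcal/mol.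

The 106 steps counted for this class have their median correction at -15.1 kcal/mol, and four in five of the corrections lie between -16.4 kcal/mol and -14.1 kcal/mol; the step told here stands inside that range.

The class's rule gives a further step's reaction energy in free energy as its electronic reaction energy less 15.1 kcal/mol, give or take 1.3 kcal/mol, that range's farthest reach from its median; neither margin says how accurate a reaction energy is at this level: each measures the spread of the correction.

For this step the coarser estimate is -6.4 kcal/mol, the computed value -5.7 kcal/mol: 0.7 kcal/mol away, inside the coarser rule's margin of 2.0 kcal/mol.

With the class's median instead, 8.7 kcal/mol less 15.1 kcal/mol makes -6.4 kcal/mol, 0.7 kcal/mol away from the computed -5.7 kcal/mol, inside the class's margin of 1.3 kcal/mol; of the two rules neither lands nearer.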